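In `C[C:3]#[N+:7][S-:4].COC[C:8](c1ncco1)=[O:2]>>COC[C@@:8]1(c2ncco2)[C:3](C)=[N:7][S:4][O:2]1`, which bonds have to be made and broken, and what is each molecule on the two sides?

Two bonds form, C3-C8 and S4-O2; C8-O2 drops to a single bond, and the triple bond C3-N7 is drawn as a double bond on the product side.

The step drawn here, read from left to right, is a 1,3-dipolar cycloaddition of a nitrile sulfide to a carbonyl group.

This way round is one of two ways in which these two partners could add; calculation alone does not settle which way such partners take in an experiment.

Take the left side partner by partner. One partner, `C[C:3]#[N+:7][S-:4]`, is the nitrile sulfide: a methyl group stands on C3, N7 bears the formal positive charge and S4 bears the formal negative charge. The other partner, `COC[C:8](=[O:2])c1ncco1`, is a ketone, and its carbonyl group is the pair C8 and O2. C8 carries a methoxymethyl group and an oxazole ring, joined through the ring carbon that lies between the ring's nitrogen and its oxygen.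

The right side, `COC[C@:8]1(c2ncco2)[O:2][S:4][N:7]=[C:3]1C`, is one molecule, and its new ring is five-membered, holding two carbons, one nitrogen, one sulfur and one oxygen. Going round that ring one meets C8, C3, N7, S4 and O2, and then C8 again, with sulfur between nitrogen and oxygen. The formal charges of the nitrile sulfide are gone on this side, and the product is drawn neutral at every atom. C8 is now a stereocentre, drawn in a single configuration.

Throughout this class two molecules become one; each reaction energy is the difference between the separate, relaxed molecules of the two sides: what the product side has, less what the reactant side has; a single level serves throughout, B3LYP-D3(BJ)/def2-SVP in the gas phase, for geometries and harmonic frequencies too.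

In electronic energy the reaction energy is -15.0 kcal/mol, with zero-point energy -12.0 kcal/mol: this step's correction comes to +3.0 kcal/mol.

Every vibration keeps some energy even at absolute zero, its zero-point energy; two molecules end as one, so free motion has turned into further vibrations, and the product side holds more zero-point energy.

Class aside, over 22,029 computed steps in which two molecules become one, none larger than 28 non-hydrogen atoms, +4.5 kcal/mol is the median correction, and from +3.4 kcal/mol to +5.6 kcal/mol lie four in five; where no class is known, add 4.5 kcal/mol to the electronic reaction energy and keep a margin of 1.1 kcal/mol. That margin comes from the classes counted, most of them cycloadditions, and holds less often outside them.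

Set apart as this class, 63 counted steps show a median correction of +3.7 kcal/mol, with +3.1 kcal/mol to +4.6 kcal/mol for four in five; the step told here stands under that range.

The finer rule puts the reaction energy with zero-point energy of a further step of the class at its electronic reaction energy plus 3.7 kcal/mol, margin 0.9 kcal/mol (how far that range reaches from its median); neither margin says how accurate a reaction energy is at this level: each measures the spread of the correction.

The coarser rule, worked on this step, gives -10.5 kcal/mol where the calculation has -12.0 kcal/mol: 1.5 kcal/mol apart, outside the coarser rule's margin of 1.1 kcal/mol.

The class's rule yields -15.0 kcal/mol plus 3.7 kcal/mol, that is -11.3 kcal/mol, and leaves 0.7 kcal/mol to the computed -12.0 kcal/mol: inside the class's margin of 0.9 kcal/mol; here the class's rule comes nearer; a step beyond the end of the class's range that lies nearer the median can still lie inside the class's margin, which is that range's longer side. On the same geometries the more reliable ωB97M-V/def2-TZVP gives this step an electronic reaction energy of -25.3 kcal/mol.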